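On seeing `Fc1ccc([C:5]#[N+:3][CH2-:7])cc1.C[C:6]#[CH:4]>>C[C:6]1=[CH:4][CH2:7][N:3]=[C:5]1c1ccc(F)cc1`, the forecaster thought of a five-membered ring closing across the triple bond of the alkyne. As drawn, from left to right, this step is a 1,3-dipolar cycloaddition of a nitrile ylide to an alkyne. Partner A is `[CH2-:7][N+:3]#[C:5]c1ccc(F)cc1`, which bears N3, C5 and C7, and partner B is `[CH:4]#[C:6]C`, which bears C4 and C6.

In partner A the methylene carbon C7 is bonded to N3, N3 is bonded to C5, and C5 carries the para-fluorophenyl ring. Formal charges stand on N3, positive, and on C7, negative. In partner B the terminal carbon C4 bears one hydrogen and C6 bears the methyl group. The drawing shows two bonds forming, C5-C6 and C7-C4. The ring of the product holds C5, C6, C4, C7 and N3, with a double bond between C6 and C4 and another between C5 and N3.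

The forecaster pictured C7 as the carbanion-like and strongly nucleophilic end of partner A, probably mistakenly, since in such a nitrile ylide the nucleophilic end is usually the nitrile carbon, C5. It reasoned that C4 would be the more electrophilic carbon of the alkyne, which is probably also mistaken, since the weakly donating methyl group makes C4 the more nucleophilic one. The methyl group on C6 was thought to favour the bonding of C7 to C4. The forecaster concluded that C7-C4 should be the shorter contact at the transition state and that C5-C6 should remain the longer one.

The height of the barrier was argued from both partners. The forecaster judged partner B to be an unactivated alkyne, so it expected a barrier above those of activated alkynes. It thought the para-fluorophenyl ring would stabilise the ylide by conjugation and slightly raise the barrier. It reasoned that the ylide would be high-lying with a small gap to the empty orbitals of the alkyne, and that this should keep the barrier from climbing out of reach. The step should release energy and the ylide should be reactive, so the forecaster inferred that the transition state should come early, with both forming bonds still long.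

How long are the two contacts in the computed saddle point? The optimised structure has a C5-C6 distance of 2.51 Å at the transition state. The forecast of 2.50 Å for C5-C6 was 0.01 Å too short, which counts as a hit. The second contact stands at a C7-C4 distance of 2.40 Å. The forecast of 2.15 Å for C7-C4 was 0.25 Å too short. The same two bonds come to a C5-C6 distance of 1.50 Å at the product end of the path and a C7-C4 distance of 1.50 Å.

By bond order is meant the Wiberg bond order in the IAO basis, by charge the IAO charge, at B3LYP-D3(BJ)/def2-SVP. How far have the bonds come at the saddle point? The calculation finds a C5-C6 bond order of 0.20 at the transition state and a C7-C4 bond order of 0.23. Alongside them stand a C6-C4 bond order of 2.64 and a C7-N3 bond order of 1.48. C7-C4 and C5-C6 are about equally far along at the transition state. Measured against the product, C5-C6 has covered 19% of the way to its product bond order at the transition state, and C7-C4 has covered 22% of the way to its product bond order. The two forming bonds have made 20% of their change in bond order on average. The blind forecast that the transition state would be early holds: this is an early transition state. Along the path the bonds change in one stage.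

What happens to the charge? Between the partners, partner A has given up 0.09 e of charge at the transition state, and partner B has taken up 0.09 e of charge at the transition state. On the methylene carbon the computed values are -0.28 e on C7 at the reactant end of the path and -0.22 e on C7 at the transition state.

What does it cost to reach this geometry? Unless the sentence names something else, read every energy as electronic energy at ωB97M-V/def2-TZVP on geometries from B3LYP-D3(BJ)/def2-SVP in the gas phase and every barrier as measured from the complex of the two partners. Taking the partners apart, the electronic distortion energy of partner A at B3LYP-D3(BJ)/def2-SVP in the gas phase, 10.3 kcal/mol, is larger than that of partner B, 7.6 kcal/mol. Against this cost the calculation sets an electronic interaction energy of -10.6 kcal/mol between the two distorted partners at the transition state at B3LYP-D3(BJ)/def2-SVP in the gas phase. The 10.3 kcal/mol of electronic energy to distort partner A, the 7.6 kcal/mol of electronic energy to distort partner B and the electronic interaction energy of -10.6 kcal/mol between them add up to the barrier of 7.3 kcal/mol in electronic energy above the separated molecules at B3LYP-D3(BJ)/def2-SVP in the gas phase. For the step from end to end, the computed result is a reaction energy of -89.4 kcal/mol between the minima at the two ends of the path, in electronic energy at ωB97M-V/def2-TZVP//B3LYP-D3(BJ)/def2-SVP in the gas phase. The height of the saddle point comes out as a 14.0 kcal/mol barrier above the complex of the two partners, in electronic energy at ωB97M-V/def2-TZVP//B3LYP-D3(BJ)/def2-SVP in the gas phase. The blind forecast of 13.0 kcal/mol for the barrier in electronic energy above the complex of the two partners at ωB97M-V/def2-TZVP//B3LYP-D3(BJ)/def2-SVP in the gas phase was 1.0 kcal/mol too low, which counts as a hit.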